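`O=[C:2]1[CH2:7][C@:9](c2ccncc2)(C(F)(F)F)[O:3]1>>O=[C:2]=[CH2:7].FC(F)(F)[C:9](c1ccncc1)=[O:3]`

`O=C(C(F)(F)F)[C@:9]1(C(F)(F)F)[CH2:7][C:2](=O)[O:3]1>>O=[C:2]=[CH2:7].O=C(C(F)(F)F)[C:9](C(F)(F)F)=[O:3]`

The two reactions shown share their class: either one, taken from left to right as drawn, is a [2+2] cycloreversion of a beta-lactone to a ketene and a carbonyl compound.

The 4-pyridyl member and the trifluoroacetyl member both have a single molecule on the left-hand side, built around a four-membered lactone ring. Its ring atoms are C2, C7, C9 and O3: C2 is the carbonyl carbon, C7 is a methylene carbon, and O3 links C2 to C9. C9 carries a trifluoromethyl group and one further group. Each right-hand side holds two separate molecules. One is ketene, made up of C2 and C7 with the carbonyl oxygen, and it is shared by both members. The other is a ketone whose carbonyl group is C9 and O3. Two bonds break: C7-C9 and O3-C2. C7-C2 and C9-O3, single bonds on the left-hand side, are double bonds on the right-hand side.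

The one group that is changed is the further group on C9, an atom whose bonds change. In the 4-pyridyl member it is a pyridine ring, joined to C9 through the ring carbon across from the nitrogen. In the trifluoroacetyl member it is a carbonyl group bearing a trifluoromethyl group, joined to C9 through its carbonyl carbon. On the left-hand side the group stands on the ring carbon C9. On the right-hand side it stands on C9 as the carbonyl carbon of the ketone, and in the trifluoroacetyl member that places two carbonyl groups side by side.

Either member's reaction energy is a difference between the separate, relaxed molecules of the two sides: right-hand side less left-hand side; two reaction energies within 1.0 kcal/mol of each other are too close to call; otherwise the more negative one is named as the lower; only the level changes; the reaction energies stay electronic and in the gas phase; at neither level is a structure relaxed again: reactants and products stand as optimised at B3LYP-D3(BJ)/def2-SVP.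

The reaction energies at B3LYP-D3(BJ)/def2-SVP are 32.1 kcal/mol (the 4-pyridyl member) and 37.5 kcal/mol (the trifluoroacetyl member); the difference comes to 5.4 kcal/mol, and the lower value belongs to the 4-pyridyl member.

At ωB97M-V/def2-TZVP the reaction energy of the 4-pyridyl member is 33.3 kcal/mol and that of the trifluoroacetyl member 37.3 kcal/mol; the difference comes to 4.0 kcal/mol, and the lower value belongs to the 4-pyridyl member.

The difference, the trifluoroacetyl member's reaction energy less the 4-pyridyl member's, is itself a reaction energy: that of a formal exchange, the trifluoroacetyl member's reaction run forwards and the 4-pyridyl member's run backwards.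

The step from B3LYP-D3(BJ)/def2-SVP to ωB97M-V/def2-TZVP changes the reaction energy of the 4-pyridyl member by +1.2 kcal/mol and that of the trifluoroacetyl member by -0.2 kcal/mol; that takes the difference from +5.4 kcal/mol to +4.0 kcal/mol: a change of 1.4 kcal/mol.

In this class, where 170 pairs of 138 reactions are counted, signs aside, the median is 1.0 kcal/mol for a reaction energy's shift and 0.8 kcal/mol for a difference's change, and 1.4 kcal/mol bounds the change in eight pairs out of ten; of 136 pairs with a lower member at B3LYP-D3(BJ)/def2-SVP, that member is still the lower at ωB97M-V/def2-TZVP in 126, the other one in none, and the call is too close in 10; this pair is one of the pairs counted for the class.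

If a further pair from the class is to be judged, carry the difference at B3LYP-D3(BJ)/def2-SVP over unchanged; eight times out of ten the difference at ωB97M-V/def2-TZVP lies within 1.4 kcal/mol of that; the ranking is kept in 126 of 136 ranked pairs; a difference changes by 0.8 kcal/mol in the median, a reaction energy on its own shifts by 1.0 kcal/mol: more, though not twice as much; what is measured is the change of level, not the error of either level.

Held against that rule, this pair's difference changes by 1.4 kcal/mol, within the rule's 1.4 kcal/mol; and the 4-pyridyl member keeps the lower reaction energy from B3LYP-D3(BJ)/def2-SVP to ωB97M-V/def2-TZVP.

How often such an estimate holds was counted on some computed cases of the class; for further cases it may hold less often.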